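The bridged lactone `COB(OC)[C:9]1=[CH:4][C@H:11]2[O:5][C:10](=O)[C@:1]1(Cl)[CH:8]=[CH:2]2` has a chlorine on C1 and a dimethoxyboryl group on C9, and C1 and C9 are bonded to each other. Its partner `COB(OC)[C:9]1=[CH:4][C@H:11]2[O:5][C:10](=O)[C@:1]1(F)[CH:8]=[CH:2]2` has fluorine on C1 in place of chlorine. C1 is also joined to C8 and to the carbonyl carbon C10, while O5 links C10 to C11. The reaction as drawn is `COB(OC)[C:9]1=[CH:4][C@H:11]2[O:5][C:10](=O)[C@:1]1(Cl)[CH:8]=[CH:2]2>>O=[C:10]=[O:5].COB(OC)[c:9]1[c:1](Cl)[cH:8][cH:2][cH:11][cH:4]1`. C1-C10 and C11-O5 break, carbon dioxide leaves, and what stays behind is `COB(OC)[c:9]1[cH:4][cH:11][cH:2][cH:8][c:1]1Cl`, or `COB(OC)[c:9]1[cH:4][cH:11][cH:2][cH:8][c:1]1F` from the fluoro member. The one change therefore sits directly on a reacting atom, for C1 loses its bond to C10.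

The forecaster reasoned that the inductive pull of fluorine would tighten C1-C10 and make that bond harder to stretch. The forecaster pictured fluorine losing part of its preference for a pyramidal bridgehead as C1 flattened. Chlorine should accommodate through its polarizable lone pairs whatever partial radical or electron-deficient character would develop at C1. It expected a visible difference because the halogen stands on a reacting atom. The forecaster concluded that the chloro member would have the lower barrier.

Energies are given in electronic energy at ωB97M-V/def2-TZVP//B3LYP-D3(BJ)/def2-SVP in the gas phase, unless something else is named, and a barrier is counted from the reactant at its lowest located minimum. For the ordering of the two members, the blind forecast that the chloro member would have the lower barrier does not hold: the barrier in electronic energy above the reactant at its lowest located minimum at ωB97M-V/def2-TZVP//B3LYP-D3(BJ)/def2-SVP in the gas phase for the fluoro member, 18.5 kcal/mol, is lower than that for the chloro member, 20.3 kcal/mol. The blind forecast of 1.5 kcal/mol for the gap by which the chloro member would lie below the other, both barriers taken in electronic energy above the reactant at its lowest located minimum at ωB97M-V/def2-TZVP//B3LYP-D3(BJ)/def2-SVP in the gas phase, came out 3.3 kcal/mol too large. Read from the chloro member to the fluoro member, the barrier in electronic energy above the reactant at its lowest located minimum at ωB97M-V/def2-TZVP//B3LYP-D3(BJ)/def2-SVP in the gas phase of the fluoro member lies 1.8 kcal/mol below that of the chloro member.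

The transition states come next, and by bond order is meant the Wiberg bond order in the IAO basis, by charge the IAO charge, at B3LYP-D3(BJ)/def2-SVP. On the carbon that bears the halogen, the charge on C1 at the transition state of the chloro member, -0.04 e, is more negative than that at the transition state of the fluoro member, 0.24 e. The bond that the change touches is C1-C10, and the other bond to set beside it is C11-O5. At the transition state of the fluoro member, C1-C10 is less advanced than C11-O5. How evenly do the two bonds change? The synchronicity at the transition state of the chloro member, 0.83, is larger than that at the transition state of the fluoro member, 0.74. For the remaining measures of the saddle point, the two members are about the same in the mean share of their change in bond order that the two breaking bonds have made, the charge on C11, the charge on O5 and the charge on C10, all at the transition state. Both members end at carbon dioxide and a halogenated arene, and the reaction energy in electronic energy between the separate, relaxed molecules of the two sides at ωB97M-V/def2-TZVP//B3LYP-D3(BJ)/def2-SVP in the gas phase for the chloro member, -45.5 kcal/mol, and that for the fluoro member, -45.8 kcal/mol, are about the same. The geometry optimisation has barriers of its own: the barrier in electronic energy above the reactant at its lowest located minimum at B3LYP-D3(BJ)/def2-SVP in the gas phase for the chloro member, 15.5 kcal/mol, is higher than that for the fluoro member, 13.3 kcal/mol.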